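Notes to self, the step as drawn: `[nH]1c2-c3c(cc4n(C)c(cc4c3)C[N:9](C(C)C)CCC[CH2:7][Br:5])NCCc2c(c(c1=O)C(O)=O)O>>c12cc3-c4c(c(c(c([nH]4)=O)C(O)=O)O)CCNc3cc2n(c(C[N+:9]2(C(C)C)CCC[CH2:7]2)c1)C.[Br-:5]`.

The forecaster reasoned that charge would have to separate, since a neutral molecule would give a cation and a bromide anion. The reaction is a cyclisation in which an amine drives out bromide from its own chain. Reading the drawing: N9 carries an isopropyl group, a methylene linked to the fused ring system, and the four-carbon chain that ends in C7 and Br5. N9-C7 forms and C7-Br5 breaks. In the product N9 bears the positive charge in a five-membered ring, and the other product is bromide.

Nothing in the gas phase should stabilise that separation, so the transition state should be late and the barrier should go up. Bromide was thought to be a good leaving group, and the forecaster judged the primary carbon open to attack. The forecaster argued that the tether would hold the nucleophile close and that its substituents would make the amine electron rich. Against that, the isopropyl group and the methyl group on the ring system should get in the way at N9. The short tether should also bend the approach at C7, at some cost in energy. The forecaster judged the remote polar groups unable to reach the departing bromide, and it reasoned that the polarisable pi system would help a little. The forecaster inferred from the late character that C7-Br5 would be stretched well beyond its normal length. N9-C7 should be fairly advanced, but the forecaster reasoned that the groups at nitrogen and the bent approach would keep it longer than a finished bond.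

The origin of energies and structures is the neural network potential OrbMol v2. The measure is gas-phase electronic energy, from the minimum at the start of the path.

The computation yields a barrier of 27.7 kcal/mol. The blind guess of 22.0 kcal/mol for the barrier was 5.7 kcal/mol too low. For the step as a whole, the computed figure is a 9.0 kcal/mol reaction energy from one end of the path to the other, where the products remain together as an ion pair. The path was traced from one starting conformer.

Geometry now. On the carbon-bromine bond, the optimised structures have C7-Br5 measuring 1.95 Å in the path's first minimum and a C7-Br5 distance of 2.53 Å in the transition state. The guess of 2.52 Å for C7-Br5 lay 0.01 Å too short. GFN2-xTB yielded the Wiberg bond orders. The two changing bonds carry a bond order of 0.52 for C7-Br5 in the transition state and a bond order of 0.34 for N9-C7. Over to the carbon-nitrogen bond, where the calculation pairs an N9-C7 distance of 1.53 Å at the path's product end with N9-C7 of length 2.04 Å in the transition structure. The guess of 2.08 Å for N9-C7 proved 0.04 Å too long. The potential was trained to match ωB97M-V/def2-TZVPD. The uphill reaction energy belongs to the gas phase. A polar solvent stabilises the ammonium and bromide ions, and there such a ring closure runs downhill.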